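In `C/[N:3]=[N+:8](\C)[N-:1]C(=O)C(F)(F)F.N#CC[CH:6]=[CH2:2]>>C[N:3]1[N:8](C)[N:1](C(=O)C(F)(F)F)[CH2:2][C@H:6]1CC#N`, a methyl group sits on N3 and a second methyl group on N8, while N1 carries a trifluoroacetyl group through its carbonyl carbon. The step drawn here, read from left to right, is a 1,3-dipolar cycloaddition of an azimine to an alkene. The azimine `C/[N:3]=[N+:8](\C)[N-:1]C(=O)C(F)(F)F` is an open chain of three nitrogen atoms, N3, N8 and N1, with N8 in the middle. N3 and N8 are joined by a double bond, N8 and N1 by a single bond. N8 bears the formal positive charge and N1 the formal negative charge, and the molecule as a whole is neutral. The three fluorine atoms stand on the carbon next to the carbonyl group, two bonds away from N1. The alkene `[CH2:2]=[CH:6]CC#N` has its double bond between C6 and C2. C2 is a methylene end with two hydrogens and no other substituent. C6 bears one hydrogen and a cyanomethyl group, which places one methylene carbon between C6 and the cyano group. The two ends of the azimine chain are the atoms that bond to the alkene: N3 to C6, and N1 to C2. Two bonds form, N3-C6 and N1-C2. N3-N8 drops to a single bond, and C6-C2 drops to a single bond. N8-N1 is drawn as a single bond on both sides of the arrow. In the product `C[N:3]1[C@H:6](CC#N)[CH2:2][N:1](C(=O)C(F)(F)F)[N:8]1C`, N3, N8, N1, C2 and C6 make up a five-membered ring with no formal charge on any atom; N3 and N8 each bear a methyl group, N1 bears the trifluoroacetyl group, C2 is a ring methylene, and C6 is a stereocentre bearing one hydrogen and the cyanomethyl group. Electronic energies in the gas phase, barriers from the complex of the two partners; both levels on geometries from B3LYP-D3(BJ)/def2-SVP. The two molecules first bind to a complex that lies 11.1 kcal/mol below them at B3LYP-D3(BJ)/def2-SVP; from the separated molecules the saddle point stands at 1.3 kcal/mol: the barriers here count from the complex, where the climb starts. One caution: in a basis of this size each partner borrows the other's basis functions once the two are close, which lowers the complex and the transition state by a few kcal/mol against the separated molecules (basis-set superposition). From B3LYP-D3(BJ)/def2-SVP to ωB97M-V/def2-TZVP this step's barrier goes from 12.4 kcal/mol to 16.3 kcal/mol: by +3.9 kcal/mol. In its class, 186 steps computed alike, the same change comes to +4.7 kcal/mol in the median and to between +2.8 kcal/mol and +6.3 kcal/mol in eight of ten: this step lies inside that span. In eight of ten or more of these steps the class's median, added to the barrier at B3LYP-D3(BJ)/def2-SVP, gave the barrier at ωB97M-V/def2-TZVP to within 1.9 kcal/mol: on a next step of the class computed alike allow for that much. On this step itself 12.4 kcal/mol with the median added gives 17.1 kcal/mol, 0.8 kcal/mol from the 16.3 kcal/mol at ωB97M-V/def2-TZVP: within that allowance; without the median added the miss is 3.9 kcal/mol; this step is one of the 186 steps counted.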